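`C/[CH:4]=[CH:1]/Br.O=[N+]([O-])c1ccc([C:6](=[O:5])[O:3][OH:8])cc1>>C[C@H:4]1[C@H:1](Br)[O:8]1.O=[N+]([O-])c1ccc([C:6]([OH:5])=[O:3])cc1`

`C/[CH:4]=[CH:1]/C.O=[N+]([O-])c1ccc([C:6](=[O:5])[O:3][OH:8])cc1>>C[C@@H:4]1[C@@H:1](C)[O:8]1.O=[N+]([O-])c1ccc([C:6]([OH:5])=[O:3])cc1`

One class holds both reactions shown: taken from left to right as drawn, either one is an epoxidation of an alkene by a peracid (the Prilezhaev reaction).

One group separates the two reactions: C1 carries a bromine atom in the bromo member and a methyl group in the methyl member. The left-hand side of each reaction holds two molecules. One is an alkene with a double bond between C4 and C1 and a methyl group on C4. The other is the peracid with a para-nitrophenyl ring on C6; in it, C6 bears O5 as the carbonyl oxygen and also O3, O3 is bonded to O8, and O8 bears H8. The right-hand side of each reaction holds an epoxide and para-nitrobenzoic acid. The epoxide is a three-membered ring. Its ring atoms are C4, C1 and O8. In the acid, O3 is the carbonyl oxygen on C6, and O5 carries the former H8. In both members, C4-O8 forms, C1-O8 forms and H8-O5 forms, while O8-H8 breaks and O8-O3 breaks. C4-C1 drops to a single bond, C6-O5 drops to a single bond, and O3-C6 rises to a double bond. The changed group sits directly on C1, an atom whose bonds change. On the left-hand side, C1 is a carbon of the double bond. On the right-hand side, C1 is a ring carbon bonded to O8 and C4.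

Either member's reaction energy is a difference between the separate, relaxed molecules of the two sides: right-hand side less left-hand side; reaction energies are ranked with their signs, the more negative being the lower, and not ranked at 1.0 kcal/mol or less apart; gas phase and electronic energy are common to the four reaction energies; structures are not part of the comparison: reactants and products are those optimised at B3LYP-D3(BJ)/def2-SVP for both levels.

For the reaction energy at M06-2X/def2-TZVP the calculation returns -55.5 kcal/mol for the bromo member and -56.8 kcal/mol for the methyl member: a difference of 1.3 kcal/mol, and the methyl member lies lower.

At ωB97M-V/def2-TZVP, -52.7 kcal/mol is computed as the reaction energy of the bromo member, -53.7 kcal/mol as that of the methyl member: too close to call, the difference being 1.0 kcal/mol.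

Subtracting the bromo member's reaction energy from the methyl member's gives the energy of a formal exchange: the methyl member's reaction forwards, the bromo member's backwards.

The bromo member's reaction energy shifts by +2.8 kcal/mol between M06-2X/def2-TZVP and ωB97M-V/def2-TZVP; the methyl member's shifts by +3.1 kcal/mol; the difference between the two changes by 0.3 kcal/mol, from -1.3 kcal/mol to -1.0 kcal/mol.

For 570 pairs from 412 reactions of the class, a reaction energy shifts by 3.1 kcal/mol in the median, a difference by 0.1 kcal/mol (sizes only); eight in ten differences change by 0.4 kcal/mol at most; 315 pairs can be ranked at M06-2X/def2-TZVP, and at ωB97M-V/def2-TZVP the ranking is unchanged in 292, reversed in none and lost, as too close, in 23; this pair is part of that count.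

On a further pair from this class, estimate the difference at ωB97M-V/def2-TZVP by the one at M06-2X/def2-TZVP; eight times out of ten the two lie within 0.4 kcal/mol; the lower member stays the lower in 292 of 315 pairs that can be ranked; for a single reaction energy the median shift is 3.1 kcal/mol, two times the difference's 0.1 kcal/mol or more; what is measured is the change of level, not the error of either level.

For this pair the rule is off by 0.3 kcal/mol, a miss within the 0.4 kcal/mol that covers eight pairs in ten; the ranking that can be given at M06-2X/def2-TZVP, with the methyl member lower, is too close to call at ωB97M-V/def2-TZVP.

How often such an estimate holds was counted on some computed cases of the class; for further cases it may hold less often.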